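The step `OC[C@H:7]([CH2:2][CH:9]=[CH2:6])[CH:4]=[CH2:3]>>OC/[CH:7]=[CH:4]\[CH2:3][CH2:6][CH:9]=[CH2:2]` requires that C6-C3 forms and that C2-C7 breaks. The reactant is an open-chain primary alcohol with seven carbon atoms and two carbon-carbon double bonds, C6-C9 and C4-C3. Its branching point is C7, a stereocentre that carries one hydrogen and three carbon groups: a hydroxymethyl group, a vinyl group made of C4 and C3, and an allyl group made of C2, C9 and C6. Read from end to end, the atoms C6, C9, C2, C7, C4 and C3 make one continuous chain, with a double bond at each end and a single bond between C2 and C7 at its centre.

As drawn, from left to right, this step is a Cope rearrangement.

The two ends of that chain, the methylene carbons C6 and C3, are the atoms that meet in the new bond. C6-C3 forms between them, and C2-C7 breaks at the centre of the chain. In the same step C9-C2 rises to a double bond and C7-C4 rises to a double bond, whereas C6-C9 drops to a single bond and C4-C3 drops to a single bond. Every hydrogen stays on its carbon.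

Of the six reacting atoms, C7 alone bears a group outside the chain: the hydroxymethyl group, whose oxygen stands one carbon away from C7. That oxygen and the carbon bearing it take part in none of the bond changes. C2, C3 and C6 are methylene carbons, and C4 and C9 each carry one hydrogen.

The product is again an open-chain primary alcohol with seven carbon atoms and two double bonds. The hydroxymethyl group stays on C7, now a doubly bonded carbon with one hydrogen, so the stereocentre of the reactant is gone. The double bond between C7 and C4 is drawn with the Z configuration, the hydroxymethyl group and C3 on the same side. C3 and C6 are now neighbouring methylene carbons within the chain, and C9 and C2 make up a vinyl group at its far end. In the calculation, the reacting atoms at the saddle point form a ring of six atoms, a chair.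

Counted from the minimum at the reactant end of the path, the energies are electronic, at B3LYP-D3(BJ)/def2-SVP in the gas phase; how far a bond has come is measured by the share made of its change in Wiberg bond order from end to end of the path. The barrier comes to 31.2 kcal/mol, the reaction energy to -4.0 kcal/mol. The saddle point in numbers: C6-C3 2.10 Å (bond order 0.46) and C2-C7 2.11 Å (bond order 0.45). On the mean the two forming and breaking bonds have come 50% of their way at the saddle point; the 509 steps of its class computed alike show a median of 49%, eight of ten between 47% and 53%: this step lies inside that span. Halved at the median of their reaction energies, -2.0 kcal/mol, these steps show a median of 48% at the saddle points of the half with the lower reaction energies and of 50% in the other half: in this class the bonds have come less far at the saddle points of the steps with the lower reaction energies; this step is of the half with the lower reaction energies. Beside two other classes computed alike, from the most downhill on, each with its median reaction energy and the median of how far the bonds have come at its saddle points: 145 steps of the kind a 1,3-dipolar cycloaddition of an azide to an alkyne: -66.6 kcal/mol, 22%; 120 steps of the kind a propargyl Claisen-type [3,3]-sigmatropic rearrangement to an allene: -24.9 kcal/mol, 38%; this step's own class, 509 steps: -2.0 kcal/mol, 49%. On a next step of this step's class allow for 4 points to either side of the class's median: eight of ten or more of its steps lie within that; less far the lower that next step's reaction energy.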